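I take the step as drawn: `C[CH2:2][S:8][S@@:4](c1cccnc1)=[O:9]>>C[CH:2]=[S:8].c1cncc([S:4][OH:9])c1`. The forecaster thought at once of one cyclic motion. The forecaster pictured O9 reaching back over S8-S4 to pluck H2 from C2. The step drawn here, read from left to right, is a syn elimination of a thiosulfinate over five centres, giving a thiocarbonyl compound and a sulfenic acid.

I read off the drawing and commit to what must change. H2-C2 breaks. S8-S4 breaks. H2-O9 forms. C2-S8 rises to a double bond. S4-O9 drops to a single bond. S4 carries the pyridine ring. C2 carries the methyl group. That is my inventory, and I move on.

What about the height of the climb? The forecaster reasoned that the weak sulfur-sulfur bond should lower the barrier. The forecaster reasoned that the new carbon-sulfur double bond would give less pull than a carbon-carbon one. The pyridine ring on S4 should help by easing the negative character developing there. The methyl group on C2 should give the incipient thiocarbonyl slight support. The forecaster concluded that these effects would balance into one estimate.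

What about the shape at the top? The forecaster reasoned that the ring of reacting atoms would force H2 to sit roughly midway between C2 and O9. The forecaster expected H2-C2 to be stretched and H2-O9 to be partly formed. The forecaster judged the transition state central because S8-S4 would break easily and the hydrogen transfer would be symmetric.

I turn to the calculation now. Here the level is ωB97M-V/def2-TZVP//B3LYP-D3(BJ)/def2-SVP in the gas phase, energies are told in electronic energy and a barrier is measured from the reactant at its lowest located minimum, save where something else is named. I settle the overall energy of the step, and the two sides are separated by a reaction energy of 20.0 kcal/mol at ωB97M-V/def2-TZVP//B3LYP-D3(BJ)/def2-SVP in the gas phase, in electronic energy, between the separate, relaxed molecules of the two sides. The climb itself comes out as a 30.1 kcal/mol barrier at ωB97M-V/def2-TZVP//B3LYP-D3(BJ)/def2-SVP in the gas phase, in electronic energy, above the reactant at its lowest located minimum. The blind forecast of 28.0 kcal/mol for the barrier in electronic energy above the reactant at its lowest located minimum at ωB97M-V/def2-TZVP//B3LYP-D3(BJ)/def2-SVP in the gas phase lies 2.1 kcal/mol under the calculated value.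

Now I go to the atoms, one bond at a time. I begin with the bond that gives up the hydrogen, with H2-C2 measuring 1.10 Å at the reactant end of the path. Then comes H2-C2 measuring 1.37 Å at the transition state. The forecast of 1.35 Å for H2-C2 is 0.02 Å shorter than the calculated value and counts as a hit.

I follow the hydrogen to its new partner and read the path from its other end, with H2-O9 measuring 0.99 Å at the product end of the path. Then comes H2-O9 measuring 1.23 Å at the transition state. The forecast of 1.30 Å for H2-O9 is 0.07 Å longer than the calculated value and counts as a hit.

One breaking bond remains. I start from S8-S4 measuring 2.20 Å at the reactant end of the path. Next stands S8-S4 measuring 2.62 Å at the transition state.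

Lengths are done, and I want electrons. I fix my terms: charges are IAO charges and bond orders are Wiberg bond orders in the IAO basis, at B3LYP-D3(BJ)/def2-SVP. I take oxygen, with a charge of -0.81 e on O9 at the reactant end of the path, and then a charge of -0.64 e on O9 at the transition state. I take the migrating hydrogen, with a charge of 0.14 e on H2 at the reactant end of the path, and then a charge of 0.24 e on H2 at the transition state. I take the sulfur that holds the ring, with a charge of 0.98 e on S4 at the reactant end of the path, and then a charge of 0.71 e on S4 at the transition state.

Now the bonds themselves. I write down a bond order of 0.45 for H2-O9, a bond order of 0.43 for H2-C2 and a bond order of 0.38 for S8-S4. For the new double bond I note a bond order of 1.38 for C2-S8.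

How far has each bond come? H2-O9 has made 58% of its change in bond order. H2-C2 has made 54% of its change in bond order. S8-S4 has made 51% of its change in bond order. I fold these into one figure: the three forming and breaking bonds have made 54% of their change in bond order on average. At the transition state, H2-C2 and S8-S4 are about equally far along. I also note a synchronicity of 0.97 at the transition state. The blind forecast that the transition state would be central holds: the saddle point is central.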